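The two starting structures are the same in both paths: `CC(C)(C)[C:6]#[N+:9][CH2-:4]`, whose reacting chain runs from the methylene carbon C4 through N9 to C6, the carbon that carries the tert-butyl group, and `C[C:2]#[C:7]Br`, an alkyne with a methyl group on C2 and bromine on C7. What differs is the way round in which the alkyne meets the chain. In the path named bromo-bearing carbon at substituted carbon, C6-C7 forms and C4-C2 forms, written in full as `CC(C)(C)[C:6]#[N+:9][CH2-:4].C[C:2]#[C:7]Br>>CC(C)(C)[C:6]1=[N:9][CH2:4][C:2](C)=[C:7]1Br`. In the path named bromo-bearing carbon at unsubstituted carbon, C6-C2 forms and C4-C7 forms, and the product is `CC(C)(C)[C:6]1=[N:9][CH2:4][C:7](Br)=[C:2]1C`. Each product is a five-membered ring with one nitrogen atom. In `CC1=C(Br)C(C(C)(C)C)=NC1` the bromine stands on the ring carbon next to the one with the tert-butyl group; in `CC1=C(Br)CN=C1C(C)(C)C` it stands next to the ring methylene group.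

Three questions are open. How far have the two new bonds of each path come at the transition state? Does one of them run in front of the other? How high is each barrier, counted from a common zero?

The bonds come before the energies, and one convention is needed: bond orders are Wiberg bond orders in the IAO basis, at B3LYP-D3(BJ)/def2-SVP. With bromine brought to the tert-butyl side, C6-C7 has covered 18% of the way to its product bond order at the transition state of the bromo-bearing carbon at substituted carbon path, and C4-C2 has covered 16% of the way to its product bond order. On the balance between these two bonds, at the transition state of the bromo-bearing carbon at substituted carbon path, C6-C7 and C4-C2 are about equally far along.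

The other orientation is put to the same questions. There C6-C2 has covered 16% of the way to its product bond order at the transition state of the bromo-bearing carbon at unsubstituted carbon path, while C4-C7 has covered 19% of the way to its product bond order. As to their balance, at the transition state of the bromo-bearing carbon at unsubstituted carbon path, C4-C7 and C6-C2 are about equally far along.

Where along the way from reactants to ring do these saddle points lie? According to the computed bond orders, the transition state is early in both paths. Set side by side, the two paths are about the same in the mean share of their change in bond order that the two forming bonds have made and the synchronicity, all at the transition state.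

The energies follow, under one convention: barriers are counted from the complex of the two partners; unless something else is named they are given in electronic energy, in the gas phase, at ωB97M-V/def2-TZVP//B3LYP-D3(BJ)/def2-SVP. From that common zero, the barrier in electronic energy above the complex of the two partners at ωB97M-V/def2-TZVP//B3LYP-D3(BJ)/def2-SVP in the gas phase on the bromo-bearing carbon at substituted carbon path, 13.9 kcal/mol, and that on the bromo-bearing carbon at unsubstituted carbon path, 14.0 kcal/mol, are about the same. For the gap itself, the barrier in electronic energy above the complex of the two partners at ωB97M-V/def2-TZVP//B3LYP-D3(BJ)/def2-SVP in the gas phase of the bromo-bearing carbon at unsubstituted carbon path and that of the bromo-bearing carbon at substituted carbon path lie 0.1 kcal/mol apart, which counts as about the same.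

The geometries were optimised with a second functional, and it supplies energies of its own. With bromine at the substituted carbon the calculation gives a 12.0 kcal/mol barrier in electronic energy above the complex of the two partners at B3LYP-D3(BJ)/def2-SVP in the gas phase on the bromo-bearing carbon at substituted carbon path. The other orientation has a 12.7 kcal/mol barrier in electronic energy above the complex of the two partners at B3LYP-D3(BJ)/def2-SVP in the gas phase on the bromo-bearing carbon at unsubstituted carbon path. How far the gap hangs on the level is for the reader to see from these values.

What of the two rings once they are closed? For the products, the reaction energy in electronic energy between the minima at the two ends of the path at ωB97M-V/def2-TZVP//B3LYP-D3(BJ)/def2-SVP in the gas phase on the bromo-bearing carbon at substituted carbon path, -95.7 kcal/mol, and that on the bromo-bearing carbon at unsubstituted carbon path, -95.0 kcal/mol, are about the same.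

The verdict on the fork remains, and it rests on computed barriers alone: the bromo-bearing carbon at substituted carbon path and the bromo-bearing carbon at unsubstituted carbon path lie too close to name a winner.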